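Start with what is drawn, for later me: `Cl[C:4]#[N+:6][O-:7].C=CCN1C(=O)[CH:5]=[CH:3]C1=O>>C=CCN1C(=O)[C@H:5]2[C:4](Cl)=[N:6][O:7][C@H:3]2C1=O`. One partner is a chloro nitrile oxide, `[O-:7][N+:6]#[C:4]Cl`. C4 carries the chlorine and is triply bonded to N6, N6 bears a formal plus charge, and O7 sits on N6 with a formal minus charge. That makes a chain of three heavy atoms, C4, N6 and O7, with the chlorine hanging off the carbon end. The other partner is an allyl maleimide, `C=CCN1C(=O)[CH:5]=[CH:3]C1=O`. C5 and C3 are the two alkene carbons of a five-membered imide ring. Each of them has one hydrogen and is bonded to a carbonyl carbon, and those two carbonyl carbons are joined through the ring nitrogen. The allyl group stands on that nitrogen, and its own carbon-carbon double bond comes through to the product as drawn.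

Ignoring the labels, the two alkene ends of the imide ring look alike, so the drawing raises no question of which end takes the oxygen. Now the bonds. Two bonds form, C4-C5 and O7-C3. C5-C3 drops to a single bond, and C4-N6 drops to a double bond. O7-N6 is drawn as a single bond on both sides. The product is `C=CCN1C(=O)[C@H:5]2[C:4](Cl)=[N:6][O:7][C@H:3]2C1=O`. It has a new five-membered ring made of C3, O7, N6, C4 and C5, fused to the imide ring along C5-C3. The chlorine is still on C4, the formal charges are gone, and C5 and C3 are now stereocentres. At the saddle point the reacting atoms form a ring of five atoms. So how high is the barrier to reach it?

Energies are electronic, at B3LYP-D3(BJ)/def2-SVP; the barrier is counted from the complex of the two partners; each number in a solvent rests on single points at the gas-phase geometries and is set against the gas phase; 0.5 kcal/mol or less counts as about the same. The calculation gives this step a barrier of 7.9 kcal/mol in the gas phase. Acetonitrile leaves the barrier unchanged to the tenth of a kcal/mol in the conductor-like model and lowers it by 0.1 kcal/mol in SMD: both count as about the same as in the gas phase. Toluene leaves the barrier unchanged to the tenth of a kcal/mol in the conductor-like model and raises it by 0.3 kcal/mol in SMD: both count as about the same as in the gas phase. Acetonitrile and toluene leave the barrier about where the other does, 0.0 kcal/mol apart, both in the conductor-like model. The charges are IAO charges. The labelled atoms are C3 and C5 of the imide ring and C4, N6 and O7 of the chloro nitrile oxide, and the bonds that change at them are C4-C5, O7-C3, C4-N6, C5-C3 and O7-N6. The labelled atoms bear 0.19 e less charge, whatever its sign, at the transition state than at the reactant end of the path. In every 100 steps computed alike whose labelled atoms bear over 0.10 e less charge, signs aside, at the transition state, acetonitrile in the conductor-like model lowers the barrier in 31, raises it in 33 and leaves it about the same in 36: this step belongs to the 36 with about the same barrier; in SMD acetonitrile leaves this step's barrier about the same.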